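Exam question: which bonds change when the nitrile oxide `[O-][N+]#CCl` reacts with the carbonyl group of `O=Cc1cccc(OC(F)(F)F)c1`, where does the transition state lie, and how high is the barrier?

The answer begins at the reactant end of the path, with the reaction as drawn: `Cl[C:1]#[N+:8][O-:3].FC(F)(F)Oc1cccc([CH:7]=[O:4])c1>>FC(F)(F)Oc1cccc([C@H:7]2[O:3][N:8]=[C:1](Cl)[O:4]2)c1`. In the nitrile oxide, C1 carries the chlorine and is triply bonded to N8, which bears a positive formal charge; N8 is bonded to O3, which bears a negative one. In the other molecule C7 is the carbonyl carbon: it bears one hydrogen, is doubly bonded to O4 and is attached to a benzene ring, with the trifluoromethoxy group meta to it. The step drawn here, read from left to right, is a 1,3-dipolar cycloaddition of a nitrile oxide to a carbonyl group.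

The structure on the right holds a five-membered ring. Going round it, one meets C7, O3, N8, C1 and O4. Two bonds form to close it: C1-O4 and O3-C7. C1-N8 goes from a triple bond in the drawing to a double bond, and O4-C7 drops to a single bond. The formal charges on N8 and O3 are gone on the right. The chlorine stays on C1, and the ring with the trifluoromethoxy group stays on C7.

Heights and bond orders come next, and two conventions go with them. Throughout, energies are given in electronic energy at B3LYP-D3(BJ)/def2-SVP in the gas phase and a barrier is counted from the complex of the two partners, unless something else is named. Likewise, the charges are IAO charges and the bond orders are of Wiberg's kind, in the IAO basis.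

Where on the path does the transition state lie? The transition state comes at 36% of the stretch of the path in which the bonds change. How high does it stand? The calculation gives a 14.8 kcal/mol barrier at B3LYP-D3(BJ)/def2-SVP in the gas phase, in electronic energy, above the complex of the two partners. Right beside it stands a 15.2 kcal/mol barrier at ωB97M-V/def2-TZVP//B3LYP-D3(BJ)/def2-SVP in the gas phase, in electronic energy, above the complex of the two partners. How far have the two forming bonds come there, and is that early or late? Early or late is judged here by the bond orders: on average the two forming bonds have come 28% of their way at the transition state (early under 40%, late over 60%), which makes it early; the place on the way, in per cent of the stretch, is a second measure. The path has a single stage.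

Look at C1-O4 and O3-C7 along the computed path: the point at 50% of the stretch of the path in which the bonds change has an electronic energy at B3LYP-D3(BJ)/def2-SVP in the gas phase of 11.8 kcal/mol above the complex of the two partners, with 1.77 Å for C1-O4 (bond order 0.54), 2.07 Å for O3-C7 (0.41). C1-O4 and O3-C7 come up once more in the calculation: the point at 99% of that stretch has an energy of -24.1 kcal/mol, with 1.37 Å for C1-O4 (bond order 1.02), 1.50 Å for O3-C7 (0.88). In the calculation, the point at 99% of that stretch is not the path's end: its energy stands 2.9 kcal/mol above the minimum at the product end of the path. The calculation finds a reaction energy of -27.0 kcal/mol at B3LYP-D3(BJ)/def2-SVP in the gas phase, in electronic energy, between the minima at the two ends of the path. B3LYP-D3(BJ)/def2-SVP puts this step's reaction energy too high: on the same geometries ωB97M-V/def2-TZVP gives -38.6 kcal/mol.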